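As drawn, the diene `CO[C:3]1=[CH:1]C[CH:6]=[CH:9]1` is a five-membered ring in which the four carbons C1, C3, C9 and C6 carry the two double bonds, and a methylene group joins C1 to C6. A methoxy group sits on C3, an inner carbon of the diene, and the ends C1 and C6 each bear a hydrogen. Its partner `N#C/[CH:4]=[CH:8]\C#N` has a cyano group on each carbon of the C4-C8 double bond. In the product `CO[C:3]1=[CH:9][C@@H:6]2C[C@H:1]1[C@H:4](C#N)[C@@H:8]2C#N` the new bond C1-C4 forms and the new bond C6-C8 forms. C3-C9 rises to a double bond, while C1-C3, C9-C6 and C4-C8 each drop to a single bond. The six reacting atoms form a ring at the transition state, which is endo.

From these structures the forecaster reasoned that the ring keeps the diene in the shape needed for the addition, so that no energy should be spent on a change of conformation. It reasoned that the methoxy oxygen would push electrons into the diene and that the cyano groups would pull them out of the partner. The forecaster concluded that this pairing should give a barrier below that of an unsubstituted pair. For the reaction energy the forecaster argued that two pi bonds would be exchanged for two sigma bonds, so that the step should release much energy.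

A convention comes ahead of any value: energies are given in electronic energy at ωB97M-V/def2-TZVP//B3LYP-D3(BJ)/def2-SVP in the gas phase, unless something else is named, and a barrier is counted from the separated molecules. For this saddle point the calculation yields a barrier in electronic energy above the separated molecules at ωB97M-V/def2-TZVP//B3LYP-D3(BJ)/def2-SVP in the gas phase that comes to 9.2 kcal/mol. On the height of the climb, the blind forecast of 12.0 kcal/mol for the barrier in electronic energy above the separated molecules at ωB97M-V/def2-TZVP//B3LYP-D3(BJ)/def2-SVP in the gas phase was 2.8 kcal/mol too high. Across the whole step the computed result is a reaction energy of -34.6 kcal/mol in electronic energy between the separate, relaxed molecules of the two sides at ωB97M-V/def2-TZVP//B3LYP-D3(BJ)/def2-SVP in the gas phase. The blind forecast of -38.0 kcal/mol for the reaction energy in electronic energy between the separate, relaxed molecules of the two sides at ωB97M-V/def2-TZVP//B3LYP-D3(BJ)/def2-SVP in the gas phase was 3.4 kcal/mol too low.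

The same saddle point carries a second number when the count starts from another place. The two partners form a complex on their way, and from there the calculation finds a barrier in electronic energy above the complex of the two partners at ωB97M-V/def2-TZVP//B3LYP-D3(BJ)/def2-SVP in the gas phase that comes to 12.9 kcal/mol. At the level of the geometry itself, counted from the complex of the two partners the barrier in electronic energy at B3LYP-D3(BJ)/def2-SVP in the gas phase is 7.0 kcal/mol higher than counted from the separated molecules. The depth of the complex is no sharp number here: in a double-zeta basis close partners borrow each other's basis functions, and that lowers both the complex and the transition state by a few kcal/mol against the separated molecules.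

The remaining variable is the level applied to the fixed geometries. Set side by side, the barrier in electronic energy above the separated molecules in the gas phase, always with the saddle point and the minima on both sides as optimised at B3LYP-D3(BJ)/def2-SVP, comes to 3.9 kcal/mol at B3LYP-D3(BJ)/def2-SVP, 3.1 kcal/mol at B3LYP-D3(BJ)/6-31G(d), 4.2 kcal/mol at PBE0-D3(BJ)/def2-TZVP, 9.5 kcal/mol at ωB97X-D/6-311+G(d,p) and 9.2 kcal/mol at ωB97M-V/def2-TZVP. Against the geometry's own level, in electronic energy in the gas phase, the change from B3LYP-D3(BJ)/def2-SVP to B3LYP-D3(BJ)/6-31G(d)//B3LYP-D3(BJ)/def2-SVP moves the barrier, counted from the separated molecules, by 0.8 kcal/mol, which counts as about the same. For the hybrid with the triple-zeta basis, in electronic energy in the gas phase, the change from B3LYP-D3(BJ)/def2-SVP to PBE0-D3(BJ)/def2-TZVP//B3LYP-D3(BJ)/def2-SVP moves the barrier, counted from the separated molecules, by 0.3 kcal/mol, which counts as about the same. For one of the range-separated functionals, in electronic energy in the gas phase, the change from B3LYP-D3(BJ)/def2-SVP to ωB97X-D/6-311+G(d,p)//B3LYP-D3(BJ)/def2-SVP raises the barrier, counted from the separated molecules, by 5.6 kcal/mol.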